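The forecaster had the drawn structures, the list of bonds that change, the method and the medium. It had no geometry, no energy and no bond order from any calculation. The whole step is `C[C:9](=N)[CH3:4].C[C-:3]=[N+:2]=[N:5]N>>[H]/N=[C:9](\C)[N:5](N)[N:2]=[C:3](C)[CH3:4]`. To fix the names, partner A is `C[C-:3]=[N+:2]=[N:5]N`, which bears N2, C3 and N5, and partner B is `C[C:9]([CH3:4])=N`, which bears C4 and C9. As drawn, C3 carries a formal negative charge and N2 a formal positive one, and N5 bears an amino group. In the other molecule C9 is the imine carbon and C4 is one of its two methyl groups. On going to the product `[H]/N=[C:9](\C)[N:5](N)[N:2]=[C:3](C)[CH3:4]`, the N5-C9 bond forms, the C4-C3 bond forms and the C4-C9 bond breaks. The methyl group moves from one molecule to the other while nitrogen takes its place on the imine carbon.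

The forecaster reasoned that a methyl group should be a poor migrating group, since it has no lone pair and no pi system that could support a bridging arrangement. It thought that the new nitrogen-carbon bond and the loss of the carbanion would help, but that the cost of the bridging methyl would weigh heavier. From this the forecaster expected a high barrier. On geometry, the forecaster argued that the nitrogen lone pair could approach the imine carbon with ease, so that the N5-C9 contact should be tight at the top of the climb. The methyl group was expected to hang between its old and its new carbon, with the C4-C3 distance still stretched. The forecaster concluded that the transition state would be central.

Now to the calculation, geometry to begin with. The optimised saddle point has N5-C9 at 1.64 Å at the transition state, and the forecast of 1.65 Å for N5-C9 is 0.01 Å longer than the calculated value and counts as a hit. For scale, the finished bond appears as N5-C9 at 1.40 Å at the product end of the path.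

The methyl carbon is the next thing to look at. At the saddle point the calculation finds C4-C3 at 2.10 Å at the transition state. On that distance, the forecast of 2.15 Å for C4-C3 is 0.05 Å longer than the calculated value and counts as a hit. The bond that the methyl group is leaving shows C4-C9 at 1.80 Å, against C4-C9 at 1.51 Å at the reactant end of the path.

Lengths say where the atoms are; how much bonding they share is a separate question. A word on definitions: the bond orders are of Wiberg's kind, in the IAO basis and the charges are IAO charges, at B3LYP-D3(BJ)/def2-SVP. By that count, N5-C9 has made 63% of its change in bond order at the transition state. For the two bonds at the methyl carbon, C4-C3 has made 33% of its change in bond order and C4-C9 has made 34% of its change in bond order. Over the set, on average the three forming and breaking bonds stand at 43% of their change in bond order. The blind forecast that the transition state would be central holds: this is a central transition state.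

What remains is the price. For the energies, what follows is electronic energy at M06-2X/def2-TZVP on geometries from B3LYP-D3(BJ)/def2-SVP in the gas phase wherever nothing else is named, with each barrier counted from the complex of the two partners. Pulling the saddle point apart into its two bent molecules tells where the cost sits: the 31.1 kcal/mol of electronic energy to distort partner A, the 58.9 kcal/mol of electronic energy to distort partner B and the electronic interaction energy of -35.2 kcal/mol between them add up to the barrier of 54.8 kcal/mol in electronic energy above the separated molecules at B3LYP-D3(BJ)/def2-SVP in the gas phase. Between the two, the electronic distortion energy of partner B at B3LYP-D3(BJ)/def2-SVP in the gas phase, 58.9 kcal/mol, is larger than that of partner A, 31.1 kcal/mol. The step as a whole comes with a reaction energy of -43.6 kcal/mol in electronic energy between the minima at the two ends of the path at M06-2X/def2-TZVP//B3LYP-D3(BJ)/def2-SVP in the gas phase. The climb itself is a 61.7 kcal/mol barrier in electronic energy above the complex of the two partners at M06-2X/def2-TZVP//B3LYP-D3(BJ)/def2-SVP in the gas phase. The blind forecast of 40.0 kcal/mol for the barrier in electronic energy above the complex of the two partners at M06-2X/def2-TZVP//B3LYP-D3(BJ)/def2-SVP in the gas phase lies 21.7 kcal/mol under the calculated value.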